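`C[Si](C)(C)Cc1ccc[n:7][c:1]1[N:8]=[N+:2]=[N-:5]>>C[Si](C)(C)Cc1ccc[n:7]2[c:1]1[n:8][n:2][n:5]2`

`c1cc(-c2ccoc2)[c:1]([N:8]=[N+:2]=[N-:5])[n:7]c1>>c1cc(-c2ccoc2)[c:1]2[n:8][n:2][n:5][n:7]2c1`

The two reactions shown share their class: either one, taken from left to right as drawn, is an azide-tetrazole ring closure.

The one change between the two structures is the group on a carbon of the pyridine ring: the (trimethylsilyl)methyl member carries a (trimethylsilyl)methyl group, joined through its methylene carbon, and the 3-furyl member carries a furan ring, joined through its carbon at position three. On the left-hand side of each reaction stands a pyridine with an azide chain on C1, the ring carbon bonded to the ring nitrogen N7. The chain runs from N8, bonded to C1, through N2, drawn with a plus charge, to N5, drawn with a minus charge. On the right-hand side stands a fused system of two rings: the six-membered ring and a five-membered tetrazole ring made up of C1, N8, N2, N5 and N7, with no formal charges drawn. The new bond is N7-N5, which closes the five-membered ring. No bond between the labelled atoms is gone. C1-N8 gains double-bond character. On both sides of both reactions, the changed group sits next to C1, on the neighbouring ring carbon, and is bonded to none of the labelled atoms.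

Which member has the lower, that is the more negative, reaction energy is said only for differences above 1.0 kcal/mol; both reaction energies are defined alike: the difference between the reactant and the product, each at its lowest located minimum, with the left-hand side subtracted; the structures of reactants and products were optimised once, in the gas phase, and both media use them; the level B3LYP-D3(BJ)/def2-SVP and electronic energy are common to the four reaction energies.

The reaction energies in the gas phase are -0.9 kcal/mol (the (trimethylsilyl)methyl member) and -2.3 kcal/mol (the 3-furyl member), so that the 3-furyl member lies 1.4 kcal/mol lower.

Taken in a conductor-like polarizable continuum model of acetonitrile, the reaction energy is -6.2 kcal/mol in the (trimethylsilyl)methyl member's case and -7.1 kcal/mol in the 3-furyl member's: too close to call, the difference being 0.9 kcal/mol.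

Subtracting the (trimethylsilyl)methyl member's reaction energy from the 3-furyl member's gives the energy of a formal exchange: the 3-furyl member's reaction forwards, the (trimethylsilyl)methyl member's backwards.

The (trimethylsilyl)methyl member's reaction energy shifts by -5.3 kcal/mol between the gas phase and the conductor-like model of acetonitrile; the 3-furyl member's shifts by -4.8 kcal/mol; the difference was -1.4 kcal/mol and becomes -0.9 kcal/mol: a change of 0.5 kcal/mol.

Within the class (217 counted pairs from 176 reactions), by size, reaction energies shift by 5.8 kcal/mol in the median and differences change by 0.4 kcal/mol; eight in ten differences change by no more than 0.7 kcal/mol; a lower member is named in the gas phase in 57 pairs; in the conductor-like model of acetonitrile that member stays lower in 43, gives way in none, and the call is too close in 14; this pair was itself counted.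

For one more pair from the class, estimate the difference in the conductor-like model of acetonitrile by the one in the gas phase; eight times out of ten the two lie within 0.7 kcal/mol; the ranking is kept in 43 of 57 ranked pairs; for a single reaction energy the median shift is 5.8 kcal/mol, two times the difference's 0.4 kcal/mol or more; agreement between the two settings is counted; the accuracy of the continuum model is a separate matter.

This pair's own difference changes by 0.5 kcal/mol between the two settings, within the rule's 0.7 kcal/mol; the ranking that can be given in the gas phase, with the 3-furyl member lower, is too close to call in the conductor-like model of acetonitrile.

How often such an estimate holds was counted on some computed cases of the class; for further cases it may hold less often.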